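What happens when these two molecules meet, `CC[C:5](C)=[C:9]=O.CC(C)C=[C:3]=[O:8]>>CC[C@@:5]1(C)[C:9](=O)[O:8]/[C:3]1=C\C(C)C`, and how high is the climb?

At first sight the forecaster thought that the two cumulenes would join and close a four-membered lactone ring. The step drawn here, read from left to right, is a [2+2] cycloaddition of two ketenes to a 4-alkylidene beta-lactone (the diketene type). Partner A is `CC[C:5](C)=[C:9]=O`, which bears C5 and C9, and partner B is `CC(C)C=[C:3]=[O:8]`, which bears C3 and O8.

Let us read the drawing slowly before anything else. C5 carries an ethyl group and a methyl group, and C9 is the central carbon of its cumulene. C3 is the central carbon of partner B, O8 is the oxygen on it, and an isopropyl group stands one carbon away from C3. In the product, C5, C9, O8 and C3 make up a ring of four atoms, with C5-C3 and C9-O8 as the new bonds. C9 keeps its own oxygen outside the ring, and C3 ends up with a double bond to the carbon outside the ring.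

Now follow the reasoning from the structures alone. The forecaster reasoned that C5 would attack C3 and that this carbon-carbon bond would form well ahead of the closure through oxygen. It expected the C9-O8 contact to stay long at the transition state. The forecaster argued that one bond partway formed and the other scarcely started would still make a central transition state. The forecaster reasoned that the two alkyl groups on C5 and the isopropyl group near C3 would raise the barrier above that of unsubstituted ketenes. It judged that the perpendicular approach of the two cumulenes would soften that rise.

Let us turn to the calculation, and to the geometry before the energy. It locates a saddle point with a single imaginary frequency of 268i cm-1. Take the carbon-carbon contact next. The optimised structure has C5-C3 at 1.67 Å at the transition state. The forecast of 1.95 Å for C5-C3 was 0.28 Å too long. The step closes with C5-C3 at 1.52 Å at the product end of the path.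

Across the ring, the other new bond comes in with C9-O8 at 2.44 Å at the transition state. The forecast of 2.45 Å for C9-O8 was 0.01 Å too long, which counts as a hit. The finished lactone has C9-O8 at 1.39 Å at the product end of the path.

How far have the bonds come, then? The charges are IAO charges and the bond orders are of Wiberg's kind, in the IAO basis, at B3LYP-D3(BJ)/def2-SVP. The computed structure carries a C5-C3 bond order of 0.69 at the transition state and a C9-O8 bond order of 0.13. The two bonds already present in the partners stand with a C5-C9 bond order of 1.16 and a C3-O8 bond order of 1.44. C5-C3 stands at 71% of its change in bond order, and C9-O8 stands at 13% of its change in bond order. On average the two forming bonds stand at 42% of their change in bond order. The blind forecast that the transition state would be central holds: the saddle point is central.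

As for the sequence, along the path C5-C3 changes before C9-O8, and the path runs in one stage. Look also at the traffic of charge between the molecules: partner A has given up 0.48 e of charge at the transition state, and partner B has taken up 0.48 e of charge at the transition state. At the oxygen, the path opens with O8 with a charge of -0.29 e at the reactant end of the path and reaches O8 with a charge of -0.56 e at the transition state. The frontier orbitals of the two partners can be set beside that: the gap from the HOMO of partner A to the LUMO of partner B at B3LYP-D3(BJ)/def2-SVP, 4.9 eV, is smaller than the gap from the HOMO of partner B to the LUMO of partner A at B3LYP-D3(BJ)/def2-SVP, 5.4 eV.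

That leaves the energy, which is what you asked about. What follows is enthalpy at ωB97M-V/def2-TZVP on geometries from B3LYP-D3(BJ)/def2-SVP in the gas phase wherever nothing else is named, with each barrier counted from the separated molecules. The step as a whole has a reaction energy in enthalpy between the separate, relaxed molecules of the two sides at ωB97M-V/def2-TZVP//B3LYP-D3(BJ)/def2-SVP in the gas phase that comes to -32.2 kcal/mol.

To see what the climb is made of, bend each partner into its final shape. The electronic distortion energy of partner B at B3LYP-D3(BJ)/def2-SVP in the gas phase, 31.9 kcal/mol, is larger than that of partner A, 15.5 kcal/mol. Set against that cost stands an electronic interaction energy of -32.3 kcal/mol between the two distorted partners at the transition state at B3LYP-D3(BJ)/def2-SVP in the gas phase. The 15.5 kcal/mol of electronic energy to distort partner A, the 31.9 kcal/mol of electronic energy to distort partner B and the electronic interaction energy of -32.3 kcal/mol between them add up to the barrier of 15.1 kcal/mol in electronic energy above the separated molecules at B3LYP-D3(BJ)/def2-SVP in the gas phase.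

Finally, the height of the climb itself. Keeping the structures of the saddle point and of the minima on both sides as B3LYP-D3(BJ)/def2-SVP gave them, the barrier in enthalpy above the separated molecules in the gas phase is 15.7 kcal/mol at B3LYP-D3(BJ)/def2-SVP, 21.5 kcal/mol at B3LYP/6-31G(d), 17.1 kcal/mol at ωB97X-D/6-311+G(d,p), 18.5 kcal/mol at ωB97X-D/def2-TZVP and 16.8 kcal/mol at ωB97M-V/def2-TZVP. The blind forecast of 27.0 kcal/mol for the barrier in enthalpy above the separated molecules at ωB97M-V/def2-TZVP//B3LYP-D3(BJ)/def2-SVP in the gas phase was 10.2 kcal/mol too high.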